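`F[C:8]1=[CH:3][CH2:9][CH2:5][CH:13]=[CH:4]1.O=C1OC(=O)[CH:7]=[CH:10]1`

Four bonds need your attention here: H9-C9 and C5-H5 have to break, and H9-C10 and H5-C7 have to form, in this reaction: `F[C:8]1=[CH:3][CH2:9][CH2:5][CH:13]=[CH:4]1.O=C1OC(=O)[CH:7]=[CH:10]1>>F[c:8]1[cH:3][cH:9][cH:5][cH:13][cH:4]1.O=C1OC(=O)[CH2:7][CH2:10]1`. As drawn, from left to right, this step is a transfer of two hydrogens from a dihydroarene to an alkene, drawn as one step.

Now read the structures with me. On the left you have a six-membered carbon ring that carries one fluorine. The fluorine sits on C8, one double bond joins C8 and C3, and another joins C13 and C4. C9 and C5 are bonded to each other, H9 sits on C9, and H5 sits on C5. The second molecule is a five-membered ring with one oxygen and two carbonyl groups in it. Its double bond joins C7 and C10, and those are the two carbons that take up the hydrogens: H9 goes to C10, H5 goes to C7. On the right you find a benzene ring with the fluorine still on it, and beside it the five-membered ring again, now saturated. C10-C7 drops to a single bond. The carbon-fluorine bond stays as drawn, and the oxygen and both carbonyl groups stay as drawn too.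

You will follow the path from the left side to the right, and for that you need two conventions. What follows is electronic energy at B3LYP-D3(BJ)/def2-SVP in the gas phase wherever nothing else is named, with each barrier counted from the complex of the two partners. By bond order is meant the Wiberg bond order in the IAO basis.

Keep your eye on H9, between C9 and C10, and on H5, between C5 and C7: 23% into the stretch of the path in which the bonds change, the electronic energy at B3LYP-D3(BJ)/def2-SVP in the gas phase stands at 15.7 kcal/mol above the complex of the two partners; H9-C10 is 1.78 Å long (bond order 0.10), H5-C7 is 1.84 Å long (0.08), H9-C9 is 1.12 Å long (0.83), C5-H5 is 1.12 Å long (0.84).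

Where does the transition state lie? The transition state comes at 50% of the stretch of the path in which the bonds change. How high is it? The calculation gives a barrier of 24.7 kcal/mol in electronic energy above the complex of the two partners at B3LYP-D3(BJ)/def2-SVP in the gas phase. Beside it stands a barrier of 33.7 kcal/mol in electronic energy above the complex of the two partners at ωB97M-V/def2-TZVP//B3LYP-D3(BJ)/def2-SVP in the gas phase.

How far have the four forming and breaking bonds come at that point? The four forming and breaking bonds have made 39% of their change in bond order at the transition state, on average: by that measure (under 40% early, over 60% late) it is early; where it lies on the way, in per cent of the stretch, is another measure. And the two bonds at H5, C5-H5 and H5-C7: how do they stand there? At the transition state, C5-H5 and H5-C7 are about equally far along. For the path as a whole, along the path the bonds change in one stage.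

Now look at C10 and C7, the carbons receiving H9 and H5, and at C9 and C5, the carbons giving them up: 75% into the stretch of the path in which the bonds change, the electronic energy at B3LYP-D3(BJ)/def2-SVP in the gas phase stands at 3.0 kcal/mol below the complex of the two partners; H9-C10 is 1.11 Å long (bond order 0.80), H5-C7 is 1.13 Å long (0.78), H9-C9 is 1.68 Å long (0.11), C5-H5 is 1.68 Å long (0.12). The point at 75% of that stretch is not the path's end: its energy stands 36.9 kcal/mol above the minimum at the product end of the path. In the calculation the step has a reaction energy of -39.9 kcal/mol in electronic energy between the minima at the two ends of the path at B3LYP-D3(BJ)/def2-SVP in the gas phase.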